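Let us start from what sits around the reacting atoms in `C[Si](C)(C)C[C@@H:2]1[C:7](C)=[CH:8][C:3]1=O>>C[Si](C)(C)C/[CH:2]=[C:7](\C)[CH:8]=[C:3]=O`. On the left we have a ring of four carbons, C2, C3, C7 and C8. C3 carries the carbonyl oxygen. Next to it, C2 carries one hydrogen and the trimethylsilylmethyl group, which puts the silicon two bonds away from C2. C7 carries a methyl group and C8 carries one hydrogen, and the ring double bond lies between these two atoms. On the right the ring is gone: C3-C2 breaks, C7-C2 rises to a double bond, C8-C7 drops to a single bond, and C3-C8 rises to a double bond, with the oxygen still on C3.

As drawn, from left to right, this step is an electrocyclic ring opening of a cyclobutenone to a vinylketene.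

We ask two things of this step. How high is the saddle point on the way to the break of C3-C2? And how far does that number differ from level to level? We locate the saddle point and the minima on both sides by optimisation at B3LYP-D3(BJ)/def2-SVP, the geometry's own level, and every other level here is a single point on those geometries. Unless something else is named, an energy here is an electronic energy at B3LYP-D3(BJ)/def2-SVP in the gas phase, and a barrier is counted from the reactant at its lowest located minimum.

Let us take the shifts before any barrier. What does going from the geometry's own level to each single point do? For the first single point, the calculation finds that in electronic energy in the gas phase, the change from B3LYP-D3(BJ)/def2-SVP to B3LYP-D3(BJ)/def2-TZVP//B3LYP-D3(BJ)/def2-SVP lowers the barrier, counted from the reactant at its lowest located minimum, by 1.7 kcal/mol. Turning to a second single point, we see that in electronic energy in the gas phase, the change from B3LYP-D3(BJ)/def2-SVP to M06-2X/6-311+G(d,p)//B3LYP-D3(BJ)/def2-SVP raises the barrier, counted from the reactant at its lowest located minimum, by 2.2 kcal/mol. In the third, in electronic energy in the gas phase, the change from B3LYP-D3(BJ)/def2-SVP to PBE0-D3(BJ)/def2-TZVP//B3LYP-D3(BJ)/def2-SVP moves the barrier, counted from the reactant at its lowest located minimum, by 0.9 kcal/mol, which counts as about the same. At the fourth single point, in electronic energy in the gas phase, the change from B3LYP-D3(BJ)/def2-SVP to ωB97M-V/def2-TZVP//B3LYP-D3(BJ)/def2-SVP raises the barrier, counted from the reactant at its lowest located minimum, by 2.8 kcal/mol. And at the fifth, in electronic energy in the gas phase, the change from B3LYP-D3(BJ)/def2-SVP to ωB97X-D/def2-TZVP//B3LYP-D3(BJ)/def2-SVP raises the barrier, counted from the reactant at its lowest located minimum, by 3.1 kcal/mol.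

Now we write out the barriers themselves, in the same order of levels. The barrier in electronic energy above the reactant at its lowest located minimum in the gas phase, always with the saddle point and the minima on both sides as optimised at B3LYP-D3(BJ)/def2-SVP, comes to 24.6 kcal/mol at B3LYP-D3(BJ)/def2-SVP, 22.9 kcal/mol at B3LYP-D3(BJ)/def2-TZVP, 26.8 kcal/mol at M06-2X/6-311+G(d,p), 25.5 kcal/mol at PBE0-D3(BJ)/def2-TZVP, 27.4 kcal/mol at ωB97M-V/def2-TZVP and 27.7 kcal/mol at ωB97X-D/def2-TZVP.

Now the other end of the path. How does the open chain on the right stand against the ring on the left? The calculation opens with a reaction energy between the reactant and the product, each at its lowest located minimum, in electronic energy at B3LYP-D3(BJ)/def2-SVP in the gas phase that comes to -1.1 kcal/mol. The first single point gives a reaction energy between the reactant and the product, each at its lowest located minimum, in electronic energy at B3LYP-D3(BJ)/def2-TZVP//B3LYP-D3(BJ)/def2-SVP in the gas phase that comes to -4.5 kcal/mol. Next on the board stands a reaction energy between the reactant and the product, each at its lowest located minimum, in electronic energy at M06-2X/6-311+G(d,p)//B3LYP-D3(BJ)/def2-SVP in the gas phase that comes to -1.4 kcal/mol, and beside it stands a reaction energy between the reactant and the product, each at its lowest located minimum, in electronic energy at PBE0-D3(BJ)/def2-TZVP//B3LYP-D3(BJ)/def2-SVP in the gas phase that comes to 0.5 kcal/mol. We close the column with a reaction energy between the reactant and the product, each at its lowest located minimum, in electronic energy at ωB97M-V/def2-TZVP//B3LYP-D3(BJ)/def2-SVP in the gas phase that comes to 0.4 kcal/mol, and with a reaction energy between the reactant and the product, each at its lowest located minimum, in electronic energy at ωB97X-D/def2-TZVP//B3LYP-D3(BJ)/def2-SVP in the gas phase that comes to 0.3 kcal/mol.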